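The reactant `C[C+:8]1N[C@H]1[C-:1]=[NH:9]` is drawn as a three-membered ring of two carbons and one nitrogen. One ring carbon, C8, carries a methyl group and a formal positive charge, and it is bonded to the ring nitrogen. The other ring carbon bears one hydrogen and the exocyclic carbon C1. C1 carries a formal negative charge and is doubly bonded to N9, and N9 bears H9. The product `C[C@H:8]1N[C@H]1[C:1]#[N:9]` keeps the ring and the methyl group, shows no formal charges, and carries a cyano group where the charged imine unit stood.

Setting the two drawings side by side gives the bonds that change. N9-H9 breaks. C8-H9 forms. The drawn double bond between C1 and N9 becomes the triple bond of the cyano group. The reacting atoms, counted with the unlabelled ring carbon between C8 and C1, form a ring of five atoms at the saddle point.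

What would one expect from the drawings alone? The forecaster reasoned that the step cancels two opposite formal charges and creates a cyano group, so that it should release a great deal of energy. The forecaster pictured a small cyclic arrangement for the hydrogen shift, which it thought would normally carry a penalty. It argued that an empty orbital on the cationic carbon and a neighbouring carbanion should make the hydrogen unusually mobile. The forecaster thought that the methyl group and the ring nitrogen would support the cation and add somewhat to the barrier. The barrier was nevertheless expected to stay low, because the forecaster judged the charged reactant to be very high in energy. The forecaster inferred that the saddle point should look like the reactant, with H9 expected close to N9 and more distant from C8. It concluded that the breaking bond should be further along than the forming one.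

The geometry comes next. The reference lengths are N9-H9 measuring 1.02 Å in the reactant as the data set optimised it and C8-H9 measuring 1.09 Å in the product as the data set optimised it. The calculation places the migrating hydrogen between its two partners, with N9-H9 at 1.42 Å and C8-H9 at 1.60 Å at the transition state. On the breaking bond: the forecast of 1.25 Å for N9-H9 was 0.17 Å too short. On the forming bond: the forecast of 1.45 Å for C8-H9 was 0.15 Å too short, which counts as a hit. The saddle point has a single imaginary frequency of 1803i cm-1.

Lengths alone do not say how far a bond has changed, and bond orders are the next thing to ask for. For what follows, the bond orders are of Wiberg's kind, in the IAO basis and the charges are IAO charges, at B3LYP-D3(BJ)/def2-SVP on the data set's geometries. The calculation gives N9-H9 with a bond order of 0.43 at the transition state and C8-H9 with a bond order of 0.48. On how far each has come: N9-H9 stands at 50% of its change in bond order, and C8-H9 stands at 50% of its change in bond order. On the two changing bonds: the blind forecast that N9-H9 would be further along than C8-H9 at the transition state stays open: the calculation does not settle it. The carbon-nitrogen bond of the emerging cyano group appears as C1-N9 with a bond order of 2.37 at the transition state. On the position of the saddle point between the two sides: the transition state is central.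

Does the hydrogen carry charge? The calculation gives H9 with a charge of 0.27 e in the reactant as the data set optimised it, beside C8 with a charge of -0.08 e. At the saddle point it gives H9 with a charge of 0.15 e at the transition state and C8 with a charge of 0.02 e.

How high is the barrier? A convention is needed here: unless something else is named, an energy here is an electronic energy with zero-point energy at ωB97X-D3/def2-TZVP in the gas phase, and a barrier is counted from the reactant as the data set optimised it. The data set of Grambow, Pattanaik and Green reports no path followed down from this saddle point; it checked that the motion of the imaginary mode fits the bonds that change; the energies at ωB97X-D3/def2-TZVP are the set's, and the bond orders, the charges and any energy named at B3LYP-D3(BJ)/def2-SVP are ours, on the set's geometries. The data set lists this step in the opposite direction: the side told here as the reactant is the one that it lists as the product, and the barrier told here is counted from the data set's own energies of the saddle point and of that side. The calculation gives a 55.3 kcal/mol barrier in electronic energy with zero-point energy at ωB97X-D3/def2-TZVP in the gas phase (above the reactant as the data set optimised it). On the barrier: the blind forecast of 12.0 kcal/mol for the barrier in electronic energy with zero-point energy at ωB97X-D3/def2-TZVP in the gas phase (above the reactant as the data set optimised it) was 43.3 kcal/mol too low. For the two sides the calculation gives a reaction energy in electronic energy with zero-point energy at ωB97X-D3/def2-TZVP in the gas phase (between the two sides as the data set optimised them) that comes to -82.8 kcal/mol. For the way back it gives a 138.2 kcal/mol reverse barrier in electronic energy with zero-point energy at ωB97X-D3/def2-TZVP in the gas phase (above the product as the data set optimised it).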